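The question is which bonds change between the labelled atoms in this step and how high its barrier is. In `[H]/N=[C:2](/N)[CH:5](C)/[C-:9]=[O+:1]/[H]>>[H]/N=[C:2](N)\[C:9]([OH:1])=[CH:5]\C`, C2 bears an imino group and an amino group and is joined to C5; C5 bears a methyl group and one hydrogen and is joined to C9; C9 has two neighbours, C5 and O1, and O1 carries one hydrogen. The class of this step gathers steps that start from one molecule, drawn from a public data set and recomputed at one level, in each of which, as here, a carbon-carbon bond forms, a carbon-carbon bond breaks, a carbon-carbon single bond becomes a double bond and a carbon-oxygen double bond becomes a single bond. For the class it counts which bonds change and which of them share an atom, nothing else in the molecule; no member has more than 10 non-hydrogen atoms. The reactant is one open-chain molecule with its formal charges on neighbouring atoms, minus on C9 and plus on O1. C2 exchanges C5 for C9 as its neighbour: the C9-C2 bond forms and the C2-C5 bond breaks. In the same step C9-O1 drops to a single bond and C9-C5 rises to a double bond. At the saddle point C2, C5 and C9 form a three-membered ring, with O1 outside it. What is new in the product `[H]/N=[C:2](N)\[C:9]([OH:1])=[CH:5]\C` is an uncharged enol: C9 now bears the hydroxy group and C2, and C5 now bears the methyl group and one hydrogen at the end of the double bond. Measured from the minimum at the reactant end of the path, the two barriers share one level, B3LYP-D3(BJ)/def2-SVP in the gas phase, which also gave geometries and harmonic frequencies; in this class one molecule passes through the saddle point. At absolute zero the vibrations still hold energy, the zero-point energy; its change up to the saddle point corrects the electronic barrier. For this step the calculation gives 19.4 kcal/mol in electronic energy and 17.7 kcal/mol with zero-point energy: its correction is -1.7 kcal/mol. 46 of this class's steps give a median correction of -1.1 kcal/mol; their middle four fifths span -1.9 kcal/mol to -0.7 kcal/mol; the step told here lies inside that range. To estimate a further step of this class, take 1.1 kcal/mol off its electronic barrier and expect to be within 0.8 kcal/mol, as for at least four in five counted steps. 19.4 kcal/mol less 1.1 kcal/mol leaves 18.3 kcal/mol; computed: 17.7 kcal/mol; the gap, 0.6 kcal/mol, lies inside the margin.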